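Student: How does this molecule come apart in one step, and what does the climb look like?

Tutor: Let us start from the drawing. Here is the reaction with its reacting atoms labelled: `C[C@@H:3]([C:5]#N)[C@@H:6](N)[C:2](=O)O>>C/[CH:3]=[CH:6]/N.N#[C:5][C:2](=O)O`. On the left, C3 carries a methyl group and the cyano group, whose carbon is C5. Its neighbour C6 carries an amino group and the carboxyl carbon C2, which bears a doubly bonded oxygen and a hydroxyl oxygen. Both groups that leave are attached through carbon. Those two carbons, C5 and C2, stand on neighbouring atoms and share no bond in the reactant. On the right stand two molecules: `C/[CH:3]=[CH:6]/N`, in which C3 and C6 are joined by a double bond, and `N#CC(=O)O`, in which the cyano carbon and the carboxyl carbon are bonded to each other.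

Setting the two sides against each other gives the bond changes. C3-C5 breaks and C6-C2 breaks. C2-C5 forms. C6-C3 rises to a double bond. The reacting atoms C2, C5, C3 and C6 make up a ring of four atoms in the transition state.

What would one expect from these structures alone? The forecaster reasoned that a cyclic array of four atoms would be an electronically unfavourable topology for a thermal concerted process. It expected the pairing of the cyano group with the carboxyl carbon and the gain of the double bond to pay back only part of the cost. The forecaster argued that the amino group on C6 would donate electron density and that the carboxyl carbon would accept the bonding pair. It expected the carboxyl carbon to be the electrophile that C5 must attack. The methyl group on C3 was thought to offer little help. The forecaster concluded that C6-C2 should lengthen first and that C3-C5 should give way afterwards. It inferred that carboxylate-like character would build at C2 and then reach toward the cyano carbon. The forecaster pictured a saddle sitting centrally between reactant and product. It expected one stage, a single continuous descent to products with no hidden intermediate.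

Now to the calculation. For all that comes next, unless something else is named, an energy here is an electronic energy at B3LYP-D3(BJ)/def2-SVP in the gas phase, and a barrier is counted from the minimum at the reactant end of the path. Also, by bond order is meant the Wiberg bond order in the IAO basis.

Three distances around the ring carry the story: C3-C5, C6-C2 and C2-C5. At 25% of the stretch of the path in which the bonds change the electronic energy at B3LYP-D3(BJ)/def2-SVP in the gas phase is 74.1 kcal/mol above the minimum at the reactant end of the path, with C2-C5 at 2.41 Å (bond order 0.06), C6-C2 at 1.54 Å (0.89), C3-C5 at 2.11 Å (0.52).

How high does the whole climb go? It comes out as a barrier in electronic energy above the minimum at the reactant end of the path at B3LYP-D3(BJ)/def2-SVP in the gas phase that comes to 94.7 kcal/mol. Beside it stands a barrier in electronic energy above the minimum at the reactant end of the path at ωB97M-V/def2-TZVP//B3LYP-D3(BJ)/def2-SVP in the gas phase that comes to 97.2 kcal/mol. The blind forecast of 70.0 kcal/mol for the barrier in electronic energy above the minimum at the reactant end of the path at B3LYP-D3(BJ)/def2-SVP in the gas phase came out 24.7 kcal/mol too low.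

Where does the transition state lie? The transition state comes at 59% of the stretch of the path in which the bonds change. The blind forecast that the transition state would be central holds: judged by how far the bond changes have come, the transition state is central. What is there to see in the ring at that saddle point? At 59% of the stretch of the path in which the bonds change the electronic energy at B3LYP-D3(BJ)/def2-SVP in the gas phase is 94.7 kcal/mol above the minimum at the reactant end of the path, with C2-C5 at 2.05 Å (bond order 0.41), C6-C2 at 1.70 Å (0.66), C3-C5 at 2.51 Å (0.09). The point at 59% of that stretch is not the path's end: its energy stands 70.7 kcal/mol above the minimum at the product end of the path. The calculation finds a reaction energy in electronic energy between the minima at the two ends of the path at B3LYP-D3(BJ)/def2-SVP in the gas phase that comes to 24.0 kcal/mol.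

Do the bonds change together or one after the other? C3-C5 is half changed at 25% of the stretch of the path in which the bonds change. The blind forecast that C6-C2 would change before C3-C5 along the path does not hold: along the path C6-C2 lags behind C3-C5. The new bond has its own place in that sequence: along the path C2-C5 lags behind C3-C5. As for the shape of the path, the blind forecast that the path would run in one stage holds: the path runs in one stage.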